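`O[CH3:1].CC(=O)[N:7]=[C:8]=N`

The bonds to make, break and change are C1-C8, N7-H1, C1-H1 and N7-C8, and they belong to this reaction: `O[CH3:1].CC(=O)[N:7]=[C:8]=N>>[H]/N=[C:8](/[NH:7]C(C)=O)[CH2:1]O`. The steps classed with this one are steps that start from two molecules, taken from a public data set and computed anew; they share one pattern of bonds with it: a carbon-carbon bond forms, a hydrogen-nitrogen bond forms, a carbon-hydrogen bond breaks and a carbon-nitrogen double bond becomes a single bond. Membership goes by the changing bonds and by which of them share an atom, not by what else the molecules bear; the largest member has 10 non-hydrogen atoms.

The two molecules are methanol, `[CH3:1]O`, and an acetyl carbodiimide, `CC(=O)[N:7]=[C:8]=N`. In methanol, C1 is the carbon: it carries the hydroxyl oxygen and three hydrogens, and H1 is one of those three. The carbodiimide is a chain of three nitrogen and carbon atoms, N7, C8 and a terminal nitrogen, with C8 in the middle and doubly bonded to both neighbours. N7 carries the acetyl group, joined through its carbonyl carbon, and the terminal nitrogen carries one hydrogen. Two bonds form and one breaks: the neighbours C1 and H1 of methanol add across the neighbours N7 and C8 of the carbodiimide. C1-H1 breaks, C1-C8 forms as a new bond, and N7-H1 forms as a new bond. N7-C8 drops to a single bond. At the saddle point the reacting atoms C1, H1, N7 and C8 form a ring of four atoms. The product is `[H]/N=[C:8](\[CH2:1]O)[NH:7]C(C)=O`, in which C1 now bears the hydroxyl oxygen, two hydrogens and C8; C8 bears C1, N7 and a double bond to the terminal nitrogen; N7 bears the former H1, the acetyl group and C8.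

One level throughout, B3LYP-D3(BJ)/def2-SVP, geometries and harmonic frequencies included; 298.15 K, ideal gases at 1 atm each; in this class two molecules meet at the saddle point; each barrier is taken from the separated molecules. From electronic to Gibbs free energy a barrier adds three changes: zero-point energy, thermal enthalpy, and entropy times minus the temperature. This step's barrier goes from 68.4 kcal/mol in electronic energy to 77.4 kcal/mol in free energy: by +9.0 kcal/mol. Two molecules become one unit at the saddle point, so free motion turns into vibration: the entropy term alone comes to +11.9 kcal/mol. In the 75 steps counted for this class the median correction is +9.0 kcal/mol, four in five from +7.4 kcal/mol to +11.2 kcal/mol; this step's correction lies inside that range. To estimate a further step of this class, add 9.0 kcal/mol to its electronic barrier and expect to be within 2.2 kcal/mol, as for at least four in five counted steps. 68.4 kcal/mol plus 9.0 kcal/mol makes 77.4 kcal/mol; computed: 77.4 kcal/mol; the gap, 0.0 kcal/mol, lies inside the margin.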